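Start with the groups at the reacting atoms, as drawn in `O=c1o[cH:6][c:1](-c2ccccc2)[cH:3][cH:5]1.FC(F)(F)[C:9]#[CH:2]>>O=C1O[C@@H:6]2[C:1](c3ccccc3)=[CH:3][C@H:5]1[C:9](C(F)(F)F)=[CH:2]2`. The step drawn here, read from left to right, is a Diels-Alder reaction of a 2-pyrone with an alkyne.

The pyrone `O=c1[cH:5][cH:3][c:1](-c2ccccc2)[cH:6]o1` is a six-membered ring with one ring oxygen and, bonded to that oxygen, a carbonyl carbon. Going round the ring from the carbonyl carbon, the atoms are C5, C3, C1, C6 and then the ring oxygen. The reacting ends of the pyrone are C5 and C6. C5 bears a hydrogen and has the carbonyl carbon as its neighbour. C6 bears a hydrogen and has the ring oxygen as its neighbour. The phenyl group stands on C1, the atom next to C6, and C3 between C1 and C5 bears a hydrogen.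

The alkyne `[CH:2]#[C:9]C(F)(F)F` has just C9 and C2 in its triple bond. C9 carries the trifluoromethyl group and C2 carries a hydrogen.

The pairing as drawn puts C9, the carbon with the trifluoromethyl group, on C5, the carbon beside the carbonyl carbon. C2, the carbon with the hydrogen, goes on C6, the carbon beside the ring oxygen. Two bonds form, C5-C9 and C6-C2. Within the pyrone ring, C5-C3 and C1-C6 each drop to a single bond, and C3-C1 rises to a double bond. C9-C2 goes from a triple bond to a double bond. No bond breaks in this step.

New in `O=C1O[C@H:6]2[CH:2]=[C:9](C(F)(F)F)[C@@H:5]1[CH:3]=[C:1]2c1ccccc1` is the bridged frame: C5 and C6 are bridgehead carbons, each still with its hydrogen, spanned by three two-atom bridges. One bridge is the carbonyl carbon with the ring oxygen, and the other two are the double bonds, one carrying the phenyl group and one the trifluoromethyl group.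

In this class two molecules meet at the saddle point; level, geometries and harmonic frequencies: B3LYP-D3(BJ)/def2-SVP, gas phase; both barriers count from the separated molecules.

Added here is the change in zero-point energy, the energy that a molecule's vibrations keep even at absolute zero.

14.9 kcal/mol in electronic energy, 15.5 kcal/mol with zero-point energy: a correction of +0.6 kcal/mol.

Over 157 counted reactions of the class: a median of +0.7 kcal/mol, +0.5 kcal/mol to +1.0 kcal/mol for four in five.

Among these reactions a correction of +0.7 kcal/mol brought the electronic barrier to the one with zero-point energy, within a margin of 0.3 kcal/mol, in at least four cases in five.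

For this reaction the sum is 15.6 kcal/mol, the computed barrier 15.5 kcal/mol: a gap of 0.1 kcal/mol, inside the margin.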